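Let us put the step on the board: `C/[CH:10]=[CH:1]\C#N.FC(F)(F)[C:9](=[O:4])[O:3][OH:7]>>C[C@@H:10]1[C@H:1](C#N)[O:7]1.FC(F)(F)[C:9]([OH:4])=[O:3]`. On the left, C1 carries the cyano group and C10 carries a methyl group, and a double bond joins these two carbons. In the other molecule, C9 carries the trifluoromethyl group, O4 is double-bonded to C9, and a chain of O3 and O7 runs out from C9 and ends in the former H7. The step drawn here, read from left to right, is an epoxidation of an alkene by a peracid (the Prilezhaev reaction).

Reading across the arrow, O7 parts from O3 and ends up bonded to both C1 and C10: C10-O7 forms, C1-O7 forms, and O7-O3 breaks. H7 moves over to O4: O7-H7 breaks and H7-O4 forms. C10-C1 drops to a single bond. O3-C9 rises to a double bond, and C9-O4 drops to a single bond. One product on the right holds a three-membered ring with one oxygen in it.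

How high is the barrier of this step? And when we say the barrier, which number do we mean, given that one saddle point can be quoted in several kinds of energy?

We need a convention before any number: what follows is electronic energy at ωB97M-V/def2-TZVP on geometries from B3LYP-D3(BJ)/def2-SVP in the gas phase, with each barrier counted from the separated molecules, wherever nothing else is named. On that footing the calculation assigns the step a 24.3 kcal/mol barrier at ωB97M-V/def2-TZVP//B3LYP-D3(BJ)/def2-SVP in the gas phase, in electronic energy, above the separated molecules.

Now we walk through the other kinds of energy, one at a time, keeping the same saddle point and the same separated molecules. Zero-point energy is the vibrational energy that a molecule keeps even in its lowest vibrational state. Counting it, we arrive at a 24.2 kcal/mol barrier at ωB97M-V/def2-TZVP//B3LYP-D3(BJ)/def2-SVP in the gas phase, in electronic energy with zero-point energy, above the separated molecules. Enthalpy is the next stop, and there the step has a 24.2 kcal/mol barrier at ωB97M-V/def2-TZVP//B3LYP-D3(BJ)/def2-SVP in the gas phase, in enthalpy, above the separated molecules.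

Free energy comes next, and the calculation reports a 35.2 kcal/mol barrier at ωB97M-V/def2-TZVP//B3LYP-D3(BJ)/def2-SVP in the gas phase, in free energy (harmonic, 1 atm), above the separated molecules. The shift can be stated for the geometry level too: at B3LYP-D3(BJ)/def2-SVP in the gas phase, free energy (harmonic, 1 atm) in place of electronic energy raises the barrier, counted from the separated molecules, by 10.9 kcal/mol. Treating the low modes after Grimme, we reach a 36.8 kcal/mol barrier at ωB97M-V/def2-TZVP//B3LYP-D3(BJ)/def2-SVP in the gas phase, in free energy (low modes after Grimme, 1 atm), above the separated molecules.

We now switch the standard state. The harmonic route gives a 33.3 kcal/mol barrier at ωB97M-V/def2-TZVP//B3LYP-D3(BJ)/def2-SVP in the gas phase, in free energy (harmonic, 1 M), above the separated molecules. The route after Grimme gives a 34.9 kcal/mol barrier at ωB97M-V/def2-TZVP//B3LYP-D3(BJ)/def2-SVP in the gas phase, in free energy (low modes after Grimme, 1 M), above the separated molecules.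

Where does the step lead? The path ends at a reaction energy of -51.7 kcal/mol at ωB97M-V/def2-TZVP//B3LYP-D3(BJ)/def2-SVP in the gas phase, in electronic energy, between the minima at the two ends of the path. We also have a reaction energy of -50.8 kcal/mol at B3LYP-D3(BJ)/def2-SVP in the gas phase, in electronic energy, between the minima at the two ends of the path.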